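What has to be made and what has to be broken in `C[N@+:8](c1c(F)c(F)c(F)c(F)c1F)([CH2:2][C:9]#[CH:4])[O-:1]>>C[N:8](c1c(F)c(F)c(F)c(F)c1F)[O:1][CH:4]=[C:9]=[CH2:2]`?

The bond C4-O1 has to be made, and the bond C2-N8 has to be broken. As drawn, from left to right, this step is a [2,3] shift of propargylamine N-oxides to O-allenyl hydroxylamines.

Take the left side atom by atom. The reactant is an amine oxide. N8 carries four different groups: a methyl group, a pentafluorophenyl ring, the oxygen O1 and a propargyl chain, and it is drawn with a defined configuration. N8 bears a formal positive charge and O1 a formal negative charge. The six-membered ring is bonded to N8 through one ring carbon, and each of the other five ring carbons carries a fluorine. The propargyl chain starts at the methylene carbon C2, which is bonded to N8. C2 is joined to C9 by a single bond, and C9 is joined to the terminal carbon C4 by a triple bond. C4 carries one hydrogen.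

On the right stands a neutral molecule with no formal charges. N8 has three neighbours: the methyl carbon, the ring carbon and O1. O1 has two neighbours, N8 and C4. The three chain carbons form an allene, with a double bond on each side of C9. C4 carries O1 and one hydrogen, C9 carries no hydrogen, and C2 is a methylene end. C9-C2 rises to a double bond. C4-C9 is a triple bond on the left and a double bond on the right. The chain is attached through C2 on the left and through C4 on the right.

The geometries come from B3LYP-D3(BJ)/def2-SVP and stay the same at both levels; the energies are electronic, in the gas phase; by reaction energy is meant the difference between the reactant and the product, each at its lowest located minimum. The reaction energy of this step is -30.9 kcal/mol at B3LYP-D3(BJ)/def2-SVP, -26.2 kcal/mol at B3LYP-D3(BJ)/def2-TZVP: a shift of +4.7 kcal/mol. Within the class, over 36 counted steps, shifts run from +4.1 kcal/mol to +6.2 kcal/mol in eight cases of ten, with a median of +4.8 kcal/mol; this step, one of those counted, lies inside that span. With a further step of this class in hand, the reaction energy at B3LYP-D3(BJ)/def2-TZVP is estimated as the one at B3LYP-D3(BJ)/def2-SVP plus 4.8 kcal/mol; 1.4 kcal/mol is the margin, as far as that span reaches from the median; the margin tells how well the one level can stand in for the other in this class, not how accurate either is. For this step the rule yields -30.9 kcal/mol plus 4.8 kcal/mol, that is -26.1 kcal/mol; the calculation at B3LYP-D3(BJ)/def2-TZVP has -26.2 kcal/mol, 0.1 kcal/mol away, inside the margin; if the 4.8 kcal/mol is left out, the gap comes to 4.7 kcal/mol.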